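Notes to self on `C/[C:3](N)=[CH:9]/C[C:5](=O)[NH2:8]>>C[C:3](N)([C@@H:9]1C[C:5]1=O)[NH2:8]`. Start with what the drawing shows. In the reactant `C/[C:3](N)=[CH:9]/C[C:5](=O)[NH2:8]` the carbon C3 carries a methyl group and an amino group and is double-bonded to C9. C9 bears one hydrogen and is linked through a methylene group to C5. C5 is the carbonyl carbon of a primary amide, and N8 is the nitrogen of that amide. In the product `C[C:3](N)([C@@H:9]1C[C:5]1=O)[NH2:8]` C9, the methylene carbon and C5 make a three-membered ring that keeps the carbonyl oxygen on C5, and C3 now carries two amino groups next to its methyl group.

The bookkeeping of bonds comes next. C5-C9 forms and closes the small ring. C3-N8 forms. C5-N8 breaks. C3-C9 drops to a single bond. The four reacting atoms C3, C9, C5 and N8 make up a four-membered ring at the transition state.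

Now what a forecaster working from the structures alone expected. The forecaster reasoned that the amino group on C3 pushes electron density onto C9, so that C9 would attack the carbonyl carbon C5. It reasoned that this addition should come first, since only then would C5 turn tetrahedral and C3 become hungry for a nucleophile. N8 was expected to leave C5 only afterwards and swing over to C3. The forecaster thought that addition and nitrogen shift are distinct motions in sequence, so the path should run in two stages. The forecaster judged the product to be poorly off against the reactant, so the transition state should come late and look like the product. For the same reasons, and with the amide nitrogen thought to be a poor leaving group, it expected the barrier to be very high.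

Conventions before any number: what follows is electronic energy at B3LYP-D3(BJ)/def2-SVP in the gas phase wherever nothing else is named, with each barrier counted from the minimum at the reactant end of the path. Also, by bond order is meant the Wiberg bond order in the IAO basis.

Walking the path from the reactant end, the thing to look at is the distance between C9 and C5 and whether N8 still sits on C5. The calculation gives a point near the start: 24% into the stretch of the path in which the bonds change, the electronic energy at B3LYP-D3(BJ)/def2-SVP in the gas phase stands at 44.7 kcal/mol above the minimum at the reactant end of the path; C5-C9 is 2.05 Å long (bond order 0.15), C3-N8 is 2.38 Å long (0.03), C5-N8 is 1.46 Å long (0.98).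

Where is the top? The calculation gives a 75.5 kcal/mol barrier in electronic energy above the minimum at the reactant end of the path at B3LYP-D3(BJ)/def2-SVP in the gas phase. On the same geometry the second level gives a 74.6 kcal/mol barrier in electronic energy above the minimum at the reactant end of the path at ωB97M-V/def2-TZVP//B3LYP-D3(BJ)/def2-SVP in the gas phase. On the height: the blind forecast of 55.0 kcal/mol for the barrier in electronic energy above the minimum at the reactant end of the path at B3LYP-D3(BJ)/def2-SVP in the gas phase came out 20.5 kcal/mol too low.

How do the three bonds stand at the top? According to the calculation, 53% into the stretch of the path in which the bonds change, the electronic energy at B3LYP-D3(BJ)/def2-SVP in the gas phase stands at 75.5 kcal/mol above the minimum at the reactant end of the path; C5-C9 is 1.69 Å long (bond order 0.64), C3-N8 is 1.90 Å long (0.49), C5-N8 is 1.55 Å long (0.79). On the position of the top: the blind forecast that the transition state would be late does not hold: judged by how far the bond changes have come, the transition state is central.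

On the sequence: the forecast that C5-C9 would change before C5-N8 along the path holds: along the path C5-C9 changes before C5-N8.

Then the shape of the path as a whole: the forecast that the path would run in two stages does not hold: the path runs in one stage.

What remains is the product end, where the points to check are how far N8 stands from C5 and where the energy settles. There the calculation gives: 99% into the stretch of the path in which the bonds change, the electronic energy at B3LYP-D3(BJ)/def2-SVP in the gas phase stands at 55.5 kcal/mol above the minimum at the reactant end of the path; C5-C9 is 1.50 Å long (bond order 0.92), C3-N8 is 1.50 Å long (0.94), C5-N8 is 2.30 Å long (0.09).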